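I start with what is drawn. The reactant is `C/[CH:3]=[C:7](/C)[CH:6]=[C:1](O)O`. It is a chain of four reacting carbons, C3, C7, C6 and C1, joined in that sequence. C3 carries a methyl group and one hydrogen. C7 carries a methyl group of its own. C6 carries only a hydrogen. C1 is the end that bears two hydroxyl groups.

Now the product, `C[CH:3]1[C:1](O)(O)[CH:6]=[C:7]1C`. The same four carbons are there, but they stand in a ring. C1 still has both hydroxyl groups, and it now has four single bonds. C3 keeps its methyl group and its hydrogen.

I go through the bonds one at a time. C1-C3 forms, and that closes the ring of four atoms. C1-C6 drops to a single bond. C7-C6 rises to a double bond. C7-C3 drops to a single bond. So one new bond appears and three existing bonds trade their character around the ring.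

What is open? How long is C1-C3 where the bond changes set in, and what has the climb cost by then? Where on the path does the transition state lie? Do the four bonds change in one go or in separate stages? How high is the barrier?

I need conventions before I touch any number. For the bonds, by bond order is meant the Wiberg bond order in the IAO basis, by charge the IAO charge. For the energies, energies are given in electronic energy at B3LYP-D3(BJ)/def2-SVP in the gas phase, unless something else is named, and a barrier is counted from the minimum at the reactant end of the path.

I begin at the reactant end and look at the two chain ends, C1 with its hydroxyl groups and C3 with its methyl group. The calculation gives a point there: 1% into the stretch of the path in which the bonds change, the electronic energy at B3LYP-D3(BJ)/def2-SVP in the gas phase stands at 32.7 kcal/mol above the minimum at the reactant end of the path; C1-C3 is 2.64 Å long (bond order 0.10).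

Next I want the top of the path. By the calculation, the transition state lies at 46% of the stretch of the path in which the bonds change. In terms of the bonds themselves, judged by how far the bond changes have come, the transition state is central.

Then the question of sequence. The calculation finds that along the path the bonds change in one stage.

I move on past the top and look again at the gap between the chain ends. How long is the new bond there, and where does the energy stand? The calculation gives this point: 51% into the stretch of the path in which the bonds change, the electronic energy at B3LYP-D3(BJ)/def2-SVP in the gas phase stands at 48.2 kcal/mol above the minimum at the reactant end of the path; C1-C3 is 2.19 Å long (bond order 0.48). For the ring-closing bond the calculation also finds that C1-C3 reaches half of its change at 50% of the stretch of the path in which the bonds change.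

That leaves the height. How much does the ring closure cost from the open chain? For the path itself the calculation gives a barrier of 48.4 kcal/mol in electronic energy above the minimum at the reactant end of the path at B3LYP-D3(BJ)/def2-SVP in the gas phase. On the same geometries the second calculation gives a barrier of 49.7 kcal/mol in electronic energy above the minimum at the reactant end of the path at ωB97M-V/def2-TZVP//B3LYP-D3(BJ)/def2-SVP in the gas phase.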